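Notes to self on splitting dihydrogen over an epoxy imine. What the forecaster could see: the two reactants `[H]/[N:3]=[C:4](\C)[CH:1]1O[C:8]1(C)C` and `[H][H]`, the product `C/[C:4]([NH2:3])=[CH:1]\O[CH:8](C)C`, the list of bonds that change, and the method. What it lacked: any number from the calculation.

Reading the drawn structures myself. C1 and C8 are the two carbons of the three-membered ring with oxygen, and C8 carries two methyl groups. C1 is bonded to C4, the imine carbon, which is double-bonded to N3. Between reactant and product, C8-C1 breaks, Ha-Hb breaks, C8-Ha forms and N3-Hb forms. C4-N3 drops to a single bond and C4-C1 rises to a double bond. The reacting atoms C8, C1, C4, N3, Hb and Ha make a ring of six atoms at the saddle point.

Now the forecast. The forecaster reasoned that opening a small ring should make the stretch of the carbon-carbon bond cheaper. It reasoned that the ring oxygen would stabilise the developing enol ether double bond. The forecaster argued that the methyl groups and the nitrogen lone pair should polarise the chain, so that the two hydrogens would divide into a protic one at nitrogen and a hydridic one at carbon. Against this, the forecaster thought that the strong, unpolarised bond of dihydrogen would need a large stretch and that a six-atom ring holding two hydrogens would be tight, so the barrier was expected to stay high. The forecaster judged that the step would release energy, which should pull the transition state toward the reactant side. It reasoned that the heavy-atom bond would have to be well stretched for the hydrogen transfers to proceed, so it guessed a central transition state, with the ring carbon-carbon bond expected to be much elongated and the new carbon-hydrogen bond expected to be roughly half made.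

Geometry next. The saddle point has C8-Ha at 1.61 Å and N3-Hb at 1.22 Å and Ha-Hb at 1.09 Å and C8-C1 at 1.77 Å at the transition state. For the electronic side of the picture, charges are IAO charges and bond orders are Wiberg bond orders in the IAO basis, at B3LYP-D3(BJ)/def2-SVP on the data set's geometries. On the two new bonds: the bond order of N3-Hb at the transition state, 0.57, is larger than that of C8-Ha, 0.38. On the two bonds that break: the bond order of Ha-Hb at the transition state, 0.35, is smaller than that of C8-C1, 0.51. Averaged over these bonds, the four forming and breaking bonds have made 53% of their change in bond order on average at the transition state. For the polarity of the two hydrogens, the calculation gives -0.10 e on Ha and 0.14 e on Hb.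

Then the energies, with the convention stated once: unless something else is named, an energy here is an electronic energy at B3LYP-D3/TZVP in the gas phase, and a barrier is counted from the separate reactants, each as the data set optimised it on its own. The energies are the RGD1 data set's own, at B3LYP-D3/TZVP; the set assigned the saddle point to this reaction with a trained classifier and reports no path followed from it at a DFT level; bond orders and charges are ours, at B3LYP-D3(BJ)/def2-SVP on the data set's geometries. The calculation gives a 63.9 kcal/mol barrier in electronic energy at B3LYP-D3/TZVP in the gas phase (above the separate reactants, each as the data set optimised it on its own). Between the two sides it gives a -30.9 kcal/mol reaction energy in electronic energy at B3LYP-D3/TZVP in the gas phase (between the molecules of the two sides, each as the data set optimised it on its own). For the back reaction it gives a 94.8 kcal/mol reverse barrier in electronic energy at B3LYP-D3/TZVP in the gas phase (above the product as the data set optimised it on its own).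

Verdicts, item by item. On the barrier: the blind forecast of 47.0 kcal/mol for the barrier in electronic energy at B3LYP-D3/TZVP in the gas phase (above the separate reactants, each as the data set optimised it on its own) lies 16.9 kcal/mol under the calculated value. On the position of the transition state: the blind forecast that the transition state would be central holds: this is a central transition state. On the new carbon-hydrogen bond: the blind forecast of 1.50 Å for C8-Ha at the transition state is 0.11 Å shorter than the calculated value and counts as a hit. On the ring carbon-carbon bond: the forecast of 2.05 Å for C8-C1 is 0.28 Å longer than the calculated value.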